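A: Start with the drawn reactant, `C[C@H]1CC=C[C@H]1O`, labelled `C[C@@H:3]1[C@H](O)C=[CH:8][CH2:6]1`. It is a five-membered ring with one double bond. C3 is a saturated ring carbon that bears the methyl group. Its ring neighbours are the carbinol carbon with the hydroxyl group and the methylene carbon C6. C6 is joined to C8, the alkene carbon that carries H8.

B: And the product?

A: The product is `[CH2:6]=[C:8]=C[C@@H](O)[CH2:3]C`, an open chain. C3-C6 breaks, so the ring opens. C8-H8 breaks and C3-H8 forms, so the hydrogen passes from the alkene carbon to the carbon with the methyl group. C6-C8 rises to a double bond, so C8 becomes the middle carbon of an allene and C6 its terminal methylene end.

B: Which atoms make up the reacting ring?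

A: There are four of them: C3, C6, C8 and H8.

B: What would one expect from that alone?

A: The forecaster reasoned that a four-atom hydrogen shift tied to a carbon-carbon cleavage should have no easy joint channel. It thought that the step would behave like a homolysis, and it guessed a barrier of that kind. The forecaster judged the step strongly endothermic, so it expected a late transition state.

B: And the sequence?

A: The forecaster pictured C8-H8 lengthening before the C3-H8 contact would be established. It reasoned that cleavage and hydrogen shift should be poorly coupled, so the path would run in two stages through one transition state.

B: Then let us walk the path. Conventions, please.

A: For the energies, what follows is electronic energy at B3LYP-D3(BJ)/def2-SVP in the gas phase wherever nothing else is named, with each barrier counted from the minimum at the reactant end of the path. For the bonds, the bond orders are of Wiberg's kind, in the IAO basis.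

B: Where do the four atoms stand at the start of the stretch?

A: Look at the distance of H8 from C3 and at the ring bond: 1% into the stretch of the path in which the bonds change, the electronic energy at B3LYP-D3(BJ)/def2-SVP in the gas phase stands at 89.6 kcal/mol above the minimum at the reactant end of the path; C3-H8 is 2.58 Å long (bond order 0.00), C8-H8 is 1.13 Å long (0.74), C3-C6 is 1.51 Å long (1.02).

B: How high is the top?

A: The calculation gives a barrier of 133.9 kcal/mol in electronic energy above the minimum at the reactant end of the path at B3LYP-D3(BJ)/def2-SVP in the gas phase. On the same geometries it gives a barrier of 134.2 kcal/mol in electronic energy above the minimum at the reactant end of the path at ωB97M-V/def2-TZVP//B3LYP-D3(BJ)/def2-SVP in the gas phase.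

B: How does that compare with the estimate?

A: On the height: the blind forecast of 75.0 kcal/mol for the barrier in electronic energy above the minimum at the reactant end of the path at B3LYP-D3(BJ)/def2-SVP in the gas phase came out 58.9 kcal/mol too low.

B: Where on the stretch does the top lie?

A: As the calculation places it, the transition state comes at 52% of the stretch of the path in which the bonds change. On the position: the blind forecast that the transition state would be late does not hold: judged by how far the bond changes have come, the transition state is central.

B: How do the three bonds stand there relative to each other?

A: By the bond orders, C8-H8 is further along than C3-C6 at the transition state, and at the transition state, C3-H8 is less advanced than C3-C6.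

B: Now the far side. What should I look at?

A: Look at which carbon has H8 and at the gap between C3 and C6: 75% into the stretch of the path in which the bonds change, the electronic energy at B3LYP-D3(BJ)/def2-SVP in the gas phase stands at 104.3 kcal/mol above the minimum at the reactant end of the path; C3-H8 is 1.18 Å long (bond order 0.57), C8-H8 is 2.07 Å long (0.01), C3-C6 is 2.17 Å long (0.14).

B: Does that decide the sequence of the two bonds to hydrogen?

A: On the sequence: the blind forecast that C8-H8 would change before C3-H8 along the path has the numbers leaning in its favour: they put C8-H8 ahead, though not by enough on every measure for a firm call.

B: And the shape of the path as a whole?

A: On the shape: the forecast that the path would run in two stages does not hold: the path runs in one stage.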